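B: At the saddle point of this step, which bond has moved furthest?

A: Start with the drawing: `COc1ccccc1[C:3]1([C:1](=[O:9])[N-:4][Br:7])CCC1>>COc1ccccc1[C:3]1([N:4]=[C:1]=[O:9])CCC1.[Br-:7]`. As drawn, from left to right, this step is a Hofmann rearrangement of an N-haloamide anion to an isocyanate and a halide ion. C3 is a member of a four-membered ring. It bears the carbonyl carbon C1 and a benzene ring with a methoxy group on the neighbouring ring carbon. C1 holds O9 and N4, and N4 holds Br7 and the formal negative charge.

B: What has to change?

A: C3-N4 forms, C3-C1 breaks and N4-Br7 breaks. C1-N4 rises to a double bond. Br7 leaves as an anion.

B: Is there an intermediate between these two ends, or a single passage?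

A: The path runs in one stage. The anion has C3-C1 measuring 1.57 Å at the reactant end of the path, beside N4-Br7 measuring 1.96 Å. The saddle point shows C3-N4 at 2.24 Å and C3-C1 at 1.81 Å and N4-Br7 at 2.51 Å at the transition state.

B: How far has each bond come there?

A: Bond orders are Wiberg bond orders in the IAO basis and charges are IAO charges, at B3LYP-D3(BJ)/ma-def2-SVP (with p functions on hydrogen). N4-Br7 has covered 61% of the way to its product bond order at the transition state. C3-C1 has covered 42% of the way to its product bond order, and C3-N4 has covered 18% of the way to its product bond order. At the transition state, N4-Br7 is further along than C3-C1, and at the transition state, C3-N4 is less advanced than N4-Br7.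

B: And the sequence along the path?

A: Along the path C3-N4 lags behind N4-Br7.

B: Where does the saddle point lie between the two ends?

A: The transition state is central.

B: Which atom takes up the negative charge as the bromine departs?

A: For bromine, the calculation pairs -0.11 e on Br7 at the reactant end of the path with -0.66 e on Br7 at the transition state. For the nitrogen, it pairs -0.57 e on N4 at the reactant end of the path with -0.39 e on N4 at the transition state.

B: How high is the pass?

A: Energies are given in free energy (harmonic, 1 M) at ωB97X-D/def2-TZVP//B3LYP-D3(BJ)/ma-def2-SVP (with p functions on hydrogen) in a conductor-like polarizable continuum model of water and a barrier is counted from the reactant at its lowest located minimum, unless something else is named; the geometries were optimised in that medium too. The climb comes out as a barrier of 17.0 kcal/mol in free energy (harmonic, 1 M) above the reactant at its lowest located minimum at ωB97X-D/def2-TZVP//B3LYP-D3(BJ)/ma-def2-SVP (with p functions on hydrogen) in a conductor-like polarizable continuum model of water.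

B: And where does the step end?

A: The isocyanate and the free anion close the step with a reaction energy that comes to -50.5 kcal/mol in free energy (harmonic, 1 M) between the separate, relaxed molecules of the two sides at ωB97X-D/def2-TZVP//B3LYP-D3(BJ)/ma-def2-SVP (with p functions on hydrogen) in a conductor-like polarizable continuum model of water.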